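How does the reaction `O=C1CC[N+:4](=[CH2:9])[N-:7]1.Clc1ccccc1C[C:5]#[CH:3]>>O=C1CC[N:4]2[CH2:9][C:5](Cc3ccccc3Cl)=[CH:3][N:7]12` run, and how high is its barrier?

The forecaster reasoned on seeing the two structures that C9 would be the electrophilic end of the dipole and that N7 would be its nucleophilic end. Let us read the drawing together to see where that thought comes from. N4 carries the formal positive charge and is double-bonded to C9. N7 carries the formal negative charge and sits between N4 and the ring carbonyl carbon. On the other molecule, C3 is the terminal alkyne carbon, and C5 bears a methylene group attached to a chlorinated benzene ring.

As drawn, from left to right, this step is a 1,3-dipolar cycloaddition of an azomethine imine to an alkyne. Partner A is `[CH2:9]=[N+:4]1CCC(=O)[N-:7]1`, which bears N4, N7 and C9, and partner B is `[CH:3]#[C:5]Cc1ccccc1Cl`, which bears C3 and C5. The ring of partner A has five atoms. Two bonds form, C9-C5 and N7-C3. C9-N4 drops to a single bond, and the triple bond C5-C3 becomes a double bond. As drawn, the product holds two five-membered rings that share their nitrogen-nitrogen bond.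

Now follow the forecast a little further. The forecaster reasoned that the lone pair on N7 would be delocalized into the neighbouring carbonyl. That delocalization should blunt its power as a donor. The forecaster expected C9-C5 to be the shorter forming bond at the transition state. N7-C3 was thought to trail because carbon-nitrogen bonds should develop later in additions of this sort. On the height of the climb, the forecaster argued that the linear alkyne would have to bend and would be a poorer partner than an alkene. It reasoned that the dipole would lack strong activation. The barrier above the complex should then be typical of a thermal addition of this kind. Both forming bonds were expected to be still long at the transition state, and the alkyne should be only partly bent. The forecaster concluded that the transition state would be central.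

Now we can open the calculation, beginning with the geometry. The saddle point is a true one, with a single imaginary frequency of 415i cm-1. Along the path the bonds change in one stage. The carbon-carbon contact comes first in our reading: the optimised structure has C9-C5 measuring 2.20 Å at the transition state, and the forecast of 2.20 Å for C9-C5 came out exactly right, which counts as a hit. At the nitrogen end, the same structure has N7-C3 measuring 2.22 Å, and the forecast of 2.38 Å for N7-C3 came out 0.16 Å too long. For comparison, the finished ring has C9-C5 measuring 1.52 Å at the product end of the path and N7-C3 measuring 1.39 Å.

Lengths alone give only part of the answer, so let us also count bonding. By bond order is meant the Wiberg bond order in the IAO basis, by charge the IAO charge, at B3LYP-D3(BJ)/def2-SVP. The saddle point carries a bond order of 0.34 for C9-C5 at the transition state and a bond order of 0.28 for N7-C3. The two bonds of the partners stand at a bond order of 1.40 for C9-N4 and a bond order of 2.49 for C5-C3.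

How far along the way is that? C9-C5 has covered 33% of the way to its product bond order, and N7-C3 has covered 26% of the way to its product bond order. On average the two forming bonds stand at 30% of their change in bond order, and the blind forecast that the transition state would be central does not hold: the transition state is early.

How much charge has moved between the molecules at that point? Partner A has given up 0.03 e of charge at the transition state, and partner B has taken up 0.03 e of charge at the transition state.

That leaves the energies, which you asked about. The level is ωB97M-V/def2-TZVP//B3LYP-D3(BJ)/def2-SVP in the gas phase, the energies are given in free energy (harmonic, 1 M) and a barrier is counted from the complex of the two partners, unless something else is named. Reaching the saddle-point geometry takes 12.4 kcal/mol of electronic energy to distort partner A into its transition-state shape at B3LYP-D3(BJ)/def2-SVP in the gas phase, and beside it stands 12.4 kcal/mol of electronic energy to distort partner B into its transition-state shape at B3LYP-D3(BJ)/def2-SVP in the gas phase. Against this bill the calculation sets an electronic interaction energy of -19.9 kcal/mol between the two distorted partners at the transition state at B3LYP-D3(BJ)/def2-SVP in the gas phase. The 12.4 kcal/mol of electronic energy to distort partner A, the 12.4 kcal/mol of electronic energy to distort partner B and the electronic interaction energy of -19.9 kcal/mol between them add up to the barrier of 4.9 kcal/mol in electronic energy above the separated molecules at B3LYP-D3(BJ)/def2-SVP in the gas phase.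

From end to end of the step, the calculation gives a reaction energy of -44.4 kcal/mol between the minima at the two ends of the path, in free energy (harmonic, 1 M) at ωB97M-V/def2-TZVP//B3LYP-D3(BJ)/def2-SVP in the gas phase.

The climb you asked about comes out as a barrier of 20.7 kcal/mol above the complex of the two partners, in free energy (harmonic, 1 M) at ωB97M-V/def2-TZVP//B3LYP-D3(BJ)/def2-SVP in the gas phase. The blind forecast of 23.5 kcal/mol for the barrier in free energy (harmonic, 1 M) above the complex of the two partners at ωB97M-V/def2-TZVP//B3LYP-D3(BJ)/def2-SVP in the gas phase came out 2.8 kcal/mol too high.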